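What does swapping one group on a benzene ring do to a step that breaks its bonds in the ring next door?

Here is the step for the ethoxy member: `CCOc1cc2[c:10]([C:8](=[O:4])[O-:5])[n:9][o:1][c:2]2cc1F>>CCOc1cc([C:10]#[N:9])[c:2]([O-:1])cc1F.[C:8](=[O:4])=[O:5]`. The carboxylate carbon C8, with O4 and O5 on it, sits on C10 of the five-membered ring. In that ring C10 is bonded to N9, N9 to O1, and O1 to C2. Two bonds break: C8-C10, which sets carbon dioxide free, and N9-O1, which opens the ring. C10 and N9 end as a cyano group on the benzene ring, and O1 stays on C2. The negative charge starts on the carboxylate and in the drawn product stands on O1.

The partner in this comparison is `COc1cccc(-c2cc3[c:10]([C:8](=[O:4])[O-:5])[n:9][o:1][c:2]3cc2F)c1`. It has the same skeleton and the same fluorine, with a 3-methoxyphenyl group where the ethoxy group stood. The carbon bearing that group keeps all its bonds in the step, has no reacting atom as a neighbour, and lies three ring bonds from C2. The change is therefore further off.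

That leaves plain questions for anyone making these compounds. Does the barrier respond to a group placed out there? Which of the two breaking bonds has come further in each member? What charge sits on O1 on the way? Where does each step end?

The level is ωB97M-V/def2-TZVP//B3LYP-D3(BJ)/ma-def2-SVP (with p functions on hydrogen) in a conductor-like polarizable continuum model of acetonitrile, the energies are given in electronic energy and a barrier is counted from the reactant at its lowest located minimum, unless something else is named; the geometries were optimised in that medium too. On that footing, from the 3-methoxyphenyl member to the ethoxy member the barrier in electronic energy above the reactant at its lowest located minimum at ωB97M-V/def2-TZVP//B3LYP-D3(BJ)/ma-def2-SVP (with p functions on hydrogen) in a conductor-like polarizable continuum model of acetonitrile goes up by 2.5 kcal/mol, from 26.6 kcal/mol to 29.1 kcal/mol.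

Now the transition state of each member. For what follows, bond orders are Wiberg bond orders in the IAO basis and charges are IAO charges, at B3LYP-D3(BJ)/ma-def2-SVP (with p functions on hydrogen). The changed group is linked through the ring to C2, and C2 carries O1. The bond to ask about next is N9-O1, set against C8-C10. N9-O1 is further along than C8-C10 at the transition state of the ethoxy member. The same question goes to the other member: at the transition state of the 3-methoxyphenyl member, C8-C10 is less advanced than N9-O1. Along the path, the transition state is central in both members. The two members are about the same in the share of its change in bond order that C8-C10 has made, the share of its change in bond order that N9-O1 has made, the charge on C8, the charge on C10 and the charge on N9, all at the transition state.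

O1 is the atom that ends up holding the negative charge, so I look there too. The ethoxy member carries a charge of -0.52 e on O1 at the transition state of the ethoxy member, and the 3-methoxyphenyl member carries a charge of -0.50 e on O1 at the transition state of the 3-methoxyphenyl member.

For the end of the step, with carbon dioxide gone and the cyano group in place, the reaction energy in electronic energy between the separate, relaxed molecules of the two sides at ωB97M-V/def2-TZVP//B3LYP-D3(BJ)/ma-def2-SVP (with p functions on hydrogen) in a conductor-like polarizable continuum model of acetonitrile for the 3-methoxyphenyl member, -25.6 kcal/mol, is lower than that for the ethoxy member, -23.0 kcal/mol.

Finally, the barrier in electronic energy above the reactant at its lowest located minimum at B3LYP-D3(BJ)/ma-def2-SVP (with p functions on hydrogen) in a conductor-like polarizable continuum model of acetonitrile for the ethoxy member, 21.4 kcal/mol, is higher than that for the 3-methoxyphenyl member, 18.9 kcal/mol.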